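Which bonds are made and broken when `C[C@:7]12[N:5]=[N:9][C@H:3]([N:11]=[N:10]1)[C:4](CO)=[CH:8]2>>C[c:7]1[n:5][n:9][cH:3][c:4](CO)[cH:8]1.[N:11]#[N:10]` runs from left to right, and what barrier does the step have?

C7-N10 and N11-C3 have to break, and the bonding to be made lies between atoms already joined in the reactant. The step drawn here, read from left to right, is a retro-Diels-Alder loss of dinitrogen from the bicyclic adduct of an azine and an alkyne. The reactant `C[C@:7]12[CH:8]=[C:4](CO)[C@H:3]([N:9]=[N:5]1)[N:11]=[N:10]2` has C7 and C3 as bridgeheads, linked by three two-atom bridges, each drawn with a double bond: N5 and N9, N10 and N11, C8 and C4. N5, N10 and C8 stand on C7, which also carries a methyl group. N9, N11 and C4 stand on C3, which also carries a hydrogen. C4 bears the hydroxymethyl group and C8 a hydrogen. The two breaking bonds are the ones that tie the N10 and N11 bridge to the bridgeheads, and that bridge leaves as `[N:11]#[N:10]`, with N10-N11 now a triple bond. What is new in `C[c:7]1[cH:8][c:4](CO)[cH:3][n:9][n:5]1` is the pyridazine ring: C7-N5, C7-C8, C3-N9 and C3-C4 gain double-bond character, and N9-N5 and C4-C8 lose double-bond character. C7 now bears the methyl group and two ring neighbours, and C3 bears hydrogen and two ring neighbours.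

Both barriers are electronic energies in the gas phase, counted from the reactant at its lowest located minimum, on geometries from B3LYP-D3(BJ)/def2-SVP. Between B3LYP-D3(BJ)/def2-SVP and B3LYP-D3(BJ)/def2-TZVP this step's barrier moves by -0.5 kcal/mol: from 1.2 kcal/mol to 0.7 kcal/mol. Computed alike, 54 steps of its class show a median move of -0.5 kcal/mol; eight of ten moves range from -0.6 kcal/mol to -0.4 kcal/mol: this step lies inside that span. To estimate the barrier at B3LYP-D3(BJ)/def2-TZVP of a next step computed alike, take its barrier at B3LYP-D3(BJ)/def2-SVP, add the median of the class and keep 0.1 kcal/mol as allowance; eight of ten or more of the counted steps lay inside. Left as it stands, this step's 1.2 kcal/mol at B3LYP-D3(BJ)/def2-SVP lies 0.5 kcal/mol from its barrier at B3LYP-D3(BJ)/def2-TZVP; the median puts the sum at 0.7 kcal/mol, a distance of 0.0 kcal/mol: within the allowance. This step belongs to the 54 steps counted.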